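Question: for the step `N[C:3](N)([C@H:2]1C[C:4]1=O)[CH3:8]>>N[C:3](N)=[CH:2]C[C:4](=O)[CH3:8]`, how high is the barrier, how long are the two bonds to the methyl carbon at the saddle point, and where between the two sides does the saddle point stand?

On seeing the structures, the forecaster thought of a ring opening in which the methyl carbon changes its partner. The drawn structures show the following. In the reactant `N[C:3](N)([C@H:2]1C[C:4]1=O)[CH3:8]` the methyl carbon C8 is bonded to C3, which also bears two amino groups and the ring carbon C2. C2 and the carbonyl carbon C4 are members of a three-membered ring. In the product `N[C:3](N)=[CH:2]C[C:4](=O)[CH3:8]` the ring is open. Between the two pictures C8-C3 breaks, C4-C2 breaks, C8-C4 forms, and C3-C2 rises to a double bond. The four reacting atoms C8, C3, C2 and C4 make up a ring of four atoms at the saddle point.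

The forecaster reasoned that the cost would come from handing a methyl group between two carbons that sit one atom apart. It reasoned that the migrating carbon would have to bridge both centres at once with a poorly directed orbital. The forecaster judged such a carbon shift to be harder than the corresponding shift of a hydrogen. Against this cost, the forecaster argued that the opening of the small ring should help, and that the two amino groups should support the developing double bond. The barrier was expected to be high but reduced by these helpers.

For the geometry, the forecaster pictured the methyl carbon about equally distant from its old and its new partner. It reasoned that the carbon with the two amino groups would let go readily, yet it expected the old bond to be slightly the shorter of the two. On the position, the forecaster thought that the energy released should pull the saddle point toward the reactant side, while it thought that the difficult bridging would demand a developed geometry. Weighing the two, the forecaster concluded that the transition state would be central.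

Now the geometry from the calculation. The saddle point shows lengths of 2.30 Å for C8-C3 and 1.51 Å for C4-C2 and 2.16 Å for C8-C4 at the transition state. For what follows on the bonds, the charges are IAO charges and the bond orders are of Wiberg's kind, in the IAO basis, at B3LYP-D3(BJ)/def2-SVP on the data set's geometries. On how much each bond to the methyl carbon has changed: C8-C3 has made 66% of its change in bond order at the transition state, and C8-C4 has made 33% of its change in bond order. For the ring bond, C4-C2 has made 11% of its change in bond order. Over all of them, the three forming and breaking bonds have made 37% of their change in bond order on average. The calculation also gives C3-C2 with a bond order of 1.02.

The question of height needs a convention: unless something else is named, an energy here is an electronic energy at B3LYP-D3/TZVP in the gas phase, and a barrier is counted from the reactant as the data set optimised it on its own. The saddle point and the energies, at B3LYP-D3/TZVP, come from the RGD1 data set, which assigned the saddle point to this reaction with a trained classifier and reports no path followed from it at a DFT level; ours, on the data set's geometries, are the bond orders and charges, at B3LYP-D3(BJ)/def2-SVP. The data set lists this step in the opposite direction: the side told here as the reactant is the one that it lists as the product, and the barrier told here is counted from the data set's own energies of the saddle point and of that side. The calculation gives a barrier in electronic energy at B3LYP-D3/TZVP in the gas phase (above the reactant as the data set optimised it on its own) that comes to 53.6 kcal/mol. Between the two sides it gives a -34.8 kcal/mol reaction energy in electronic energy at B3LYP-D3/TZVP in the gas phase (between the molecules of the two sides, each as the data set optimised it on its own). For the way back it gives a reverse barrier of 88.3 kcal/mol in electronic energy at B3LYP-D3/TZVP in the gas phase (above the product as the data set optimised it on its own).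

The verdicts, item by item. On the old bond of the methyl carbon: the blind forecast of 2.05 Å for C8-C3 at the transition state came out 0.25 Å too short. On its new bond: the forecast of 2.15 Å for C8-C4 came out 0.01 Å too short, which counts as a hit. On the height: the blind forecast of 47.0 kcal/mol for the barrier in electronic energy at B3LYP-D3/TZVP in the gas phase (above the reactant as the data set optimised it on its own) came out 6.6 kcal/mol too low. On the position of the saddle point: the blind forecast that the transition state would be central does not hold: the saddle point is early.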